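I sit where the forecaster sat, with the structures alone in front of me.

`C[C@@H]1[C@@H](C=O)[C@H:3]2[CH:8]=[CH:6][C@@H:9]1[N:2]=[N:4]2>>C[C@@H]1[C@@H](C=O)[CH:3]=[CH:8][CH:6]=[CH:9]1.[N:2]#[N:4]`

The first thought on seeing them would go to the two nitrogens that bridge the ring. I read the left side now. There is a six-membered carbon ring. C3 and C9 sit across from each other in that ring, and N2 and N4 span them through a double bond. C8 and C6 carry the ring's one double bond. The methyl group stands on the ring carbon next to C9. The formyl group stands on the ring carbon next to C3. Now the right side. The carbon ring stays and holds two double bonds, and dinitrogen stands apart. So two bonds break: C9-N2 and N4-C3. C3-C8 rises to a double bond, and so does C9-C6. C8-C6 drops to a single bond, and N2-N4 rises to a triple bond.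

As drawn, from left to right, this step is a retro-Diels-Alder loss of dinitrogen from the bicyclic adduct of an azine and an alkene.

Now I follow the forecast, one step at a time. The forecaster reasoned that dinitrogen was an exceptionally stable fragment to lose. It reasoned that the remaining ring gained a conjugated diene as well. The forecaster concluded that the step should be strongly exothermic. A release of that kind should push the transition state toward the reactant side. The forecaster judged that the saddle point would be early. The two breaking bonds should then be stretched only moderately. The forecaster thought that the formyl group might slightly stabilize developing diene character at C3, so N4-C3 should be marginally longer than C9-N2. The alkene bridge was thought to supply the pi component that the step needed. The forecaster expected a barrier below that of saturated analogues.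

I open the calculation and take the bonds one at a time. I begin with C9-N2. The optimised reactant has C9-N2 at 1.52 Å at the reactant end of the path. The saddle point has C9-N2 at 1.80 Å at the transition state. The forecast of 2.05 Å for C9-N2 came out 0.25 Å too long.

Then I go to the formyl side of the ring. Here the reactant has N4-C3 at 1.52 Å at the reactant end of the path. The saddle point has N4-C3 at 1.84 Å at the transition state. The forecast of 2.10 Å for N4-C3 came out 0.26 Å too long.

Lengths alone leave me with one question: how far have these bonds come? I need a scale for that. Charges are IAO charges and bond orders are Wiberg bond orders in the IAO basis, at B3LYP-D3(BJ)/def2-SVP. The saddle point keeps C9-N2 with a bond order of 0.61 at the transition state and N4-C3 with a bond order of 0.58. Around the ring it has C9-C6 with a bond order of 1.23, C3-C8 with a bond order of 1.25 and C8-C6 with a bond order of 1.60. The nitrogen pair shows N2-N4 with a bond order of 2.32. On average the two breaking bonds stand at 36% of their change in bond order. The blind forecast that the transition state would be early holds: the saddle point is early.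

How does the path run? The path runs in one stage, and along the path N4-C3 and C9-N2 change together.

That leaves the energies, and I fix their terms before any figure. Energies are given in electronic energy at B3LYP-D3(BJ)/def2-TZVP//B3LYP-D3(BJ)/def2-SVP in the gas phase and a barrier is counted from the reactant at its lowest located minimum, unless something else is named. I start with the two ends of the step. Between them the calculation places a -40.6 kcal/mol reaction energy in electronic energy between the separate, relaxed molecules of the two sides at B3LYP-D3(BJ)/def2-TZVP//B3LYP-D3(BJ)/def2-SVP in the gas phase.

Does a surrounding medium move the barrier? I check two cases. The barrier, counted from the reactant at its lowest located minimum, rises by 1.1 kcal/mol on the way from the gas phase into the SMD (solvation model based on density) continuum model of toluene, at B3LYP-D3(BJ)/def2-SVP, in electronic energy. The barrier, counted from the reactant at its lowest located minimum, rises by 2.3 kcal/mol on the way from the gas phase into the SMD (solvation model based on density) continuum model of acetonitrile, at B3LYP-D3(BJ)/def2-SVP, in electronic energy.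

Now the climb itself, across the functionals. On the geometries optimised at B3LYP-D3(BJ)/def2-SVP, the saddle point's and those of the minima on both sides, the barrier in electronic energy above the reactant at its lowest located minimum in the gas phase comes to 6.4 kcal/mol at B3LYP-D3(BJ)/def2-SVP, 9.9 kcal/mol at ωB97M-V/def2-TZVP, 11.3 kcal/mol at ωB97X-D/def2-SVP, 10.1 kcal/mol at ωB97X-D/def2-TZVP and 5.2 kcal/mol at B3LYP-D3(BJ)/def2-TZVP. The blind forecast of 24.0 kcal/mol for the barrier in electronic energy above the reactant at its lowest located minimum at B3LYP-D3(BJ)/def2-TZVP//B3LYP-D3(BJ)/def2-SVP in the gas phase came out 18.8 kcal/mol too high.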